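`FC(F)(F)[C@@H:4]([CH2:8][CH:9]=[CH2:1])[CH:2]=[CH2:6]`

The trifluoromethyl group sits on C4, a saturated carbon that also bears one hydrogen. Next to C4 stand two carbons of the reacting chain: C2, the inner carbon of a vinyl group whose methylene end is C6, and C8, the methylene of an allyl group whose double bond runs from C9 to the methylene end C1. The reaction as drawn is `FC(F)(F)[C@@H:4]([CH2:8][CH:9]=[CH2:1])[CH:2]=[CH2:6]>>FC(F)(F)/[CH:4]=[CH:2]/[CH2:6][CH2:1][CH:9]=[CH2:8]`. The chain reads C1, C9, C8, C4, C2, C6, with a double bond at each end and the single bond C8-C4 in the middle. The two methylene ends of the chain, C1 and C6, are joined in the product: C1-C6 forms and C8-C4 breaks. C9-C8 rises to a double bond and C1-C9 drops to a single bond, so C8 becomes the methylene end of a terminal double bond. C4-C2 rises to a double bond and C2-C6 drops to a single bond, so C4 becomes a double-bonded carbon that bears the trifluoromethyl group, drawn trans to C6 across that double bond. C9 is double-bonded to C1 in the reactant and to C8 in the product; C2 is double-bonded to C6 in the reactant and to C4 in the product. C4 is a stereocentre in the reactant and none in the product. The skeleton changes from a branched chain to an unbranched one, with the trifluoromethyl group at one end. No hydrogen moves, and reactant and product are isomers with two carbon-carbon double bonds each. This is a Cope rearrangement. At the saddle point the reacting atoms form a ring of six atoms, C1, C9, C8, C4, C2 and C6 in that sequence, and its shape is a chair.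

Energies are electronic, at B3LYP-D3(BJ)/def2-SVP; the barrier is counted from the minimum at the reactant end of the path; each number in a solvent rests on single points at the gas-phase geometries and is set against the gas phase; 0.5 kcal/mol or less counts as about the same. For this rearrangement the calculation finds a barrier of 31.6 kcal/mol in the gas phase. In the conductor-like model acetonitrile raises the barrier by 0.3 kcal/mol and toluene raises it by 0.2 kcal/mol: both count as about the same as in the gas phase. In SMD acetonitrile lowers the barrier by 0.1 kcal/mol and toluene lowers it by 0.4 kcal/mol: both count as about the same as in the gas phase. For toluene SMD leaves the barrier 0.6 kcal/mol below the conductor-like model's, the larger of the two gaps between the models. The charges are IAO charges. The labelled atoms are the chain carbons C1, C9, C8, C4, C2 and C6 as drawn: C1-C6 forms, C8-C4 breaks, C9-C8 and C4-C2 rise to double bonds, and C1-C9 and C2-C6 drop to single bonds. Signs aside, the labelled atoms bear about as much charge at the transition state as at the reactant end of the path. In every 100 steps computed alike whose labelled atoms bear about as much charge, signs aside, at the transition state, acetonitrile in the conductor-like model lowers the barrier in 48, raises it in 17 and leaves it about the same in 35: this step belongs to the 35 with about the same barrier; in SMD acetonitrile leaves this step's barrier about the same.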